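`[N-:3]=[N+:7]=[O:9].CC(=O)[C:2]1=[CH:6]CCCC1`

I start with the ring. Five atoms take part: N3, N7, O9, C6 and C2. Three of them come from `[N-:3]=[N+:7]=[O:9]`, where N3 carries the formal negative charge, N7 the formal positive charge, and O9 sits at the other end. The other two come from `CC(=O)[C:2]1=[CH:6]CCCC1`. There C2 and C6 share the double bond inside a six-membered carbon ring, C2 bears the acetyl group, and C6 bears a hydrogen.

Now the product, `CC(=O)[C@:2]12CCCC[C@H:6]1[O:9][N:7]=[N:3]2`. I read off what is new. O9-C6 forms. N3-C2 forms. C6-C2 drops to a single bond, and so does N7-O9. That closes a five-membered ring on the edge of the carbocycle, and C2 and C6 both become stereocentres. The whole change is `[N-:3]=[N+:7]=[O:9].CC(=O)[C:2]1=[CH:6]CCCC1>>CC(=O)[C@:2]12CCCC[C@H:6]1[O:9][N:7]=[N:3]2`.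

What is open? How are the atoms placed near the start of the stretch in which the bonds change, and what is the energy there? Where on that stretch does the transition state lie? Does the path have one stage or several? How high is the barrier? And how do the two new bonds stand near the product end?

I need conventions before any number. For the bonds, by bond order is meant the Wiberg bond order in the IAO basis, by charge the IAO charge. For the energies, unless something else is named, an energy here is an electronic energy at B3LYP-D3(BJ)/def2-SVP in the gas phase, and a barrier is counted from the complex of the two partners.

I begin at the reactant end and look at the two gaps that have to close, one from O9 to C6 and one from N3 to C2. In the calculation, 4% into the stretch of the path in which the bonds change, the electronic energy at B3LYP-D3(BJ)/def2-SVP in the gas phase stands at 15.3 kcal/mol above the complex of the two partners; O9-C6 is 2.39 Å long (bond order 0.06), N3-C2 is 2.45 Å long (0.05).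

Next I want the top of the profile. On its position, the transition state lies at 46% of the stretch of the path in which the bonds change. By a second measure, judged by how far the bond changes have come, the transition state is central. On the form of the profile, the path has a single stage.

Then each new bond gets its own marker. For the bond to oxygen, O9-C6 reaches half of its change at 54% of the stretch of the path in which the bonds change. For the bond to nitrogen, N3-C2 reaches half of its change at 51% of that stretch.

Now the height. The computed path has a barrier of 28.9 kcal/mol in electronic energy above the complex of the two partners at B3LYP-D3(BJ)/def2-SVP in the gas phase. A single-point energy on the same geometries yields a barrier of 32.3 kcal/mol in electronic energy above the complex of the two partners at ωB97M-V/def2-TZVP//B3LYP-D3(BJ)/def2-SVP in the gas phase.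

I move on past the top, toward the product. The same two contacts are what I look at again, with their lengths, their bond orders and the energy. On the product side, 73% into the stretch of the path in which the bonds change, the electronic energy at B3LYP-D3(BJ)/def2-SVP in the gas phase stands at 20.7 kcal/mol above the complex of the two partners; O9-C6 is 1.77 Å long (bond order 0.66), N3-C2 is 1.77 Å long (0.72).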